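`C[S@+:6]([CH2:4][C:5](C1CCC1)=[CH2:8])[CH2-:2]`

The bond to be made is C8-C2 and the bond to be broken is C4-S6 in the reaction `C[S@+:6]([CH2:4][C:5](C1CCC1)=[CH2:8])[CH2-:2]>>C[S:6][CH2:2][CH2:8][C:5](C1CCC1)=[CH2:4]`. As drawn, from left to right, this step is a [2,3]-sigmatropic rearrangement of an allylic sulfonium or ammonium ylide. The reactant is a neutral molecule that carries two formal charges, a positive one on S6 and a negative one on C2. S6 bears three carbon substituents: a methyl group, the methylene carbon C2 with the negative charge, and the methylene carbon C4. The drawing assigns a defined configuration to S6. C4 is bonded to C5, an alkene carbon that also bears a cyclobutyl group and a double bond to the terminal methylene carbon C8. The atoms C4, C5 and C8 make up the allyl unit, attached to S6 through C4. C8 and C2 are unbonded in the reactant, and the chain C8, C5, C4, S6, C2 connects them. Each of C2, C4 and C8 carries two hydrogens on both sides of the reaction. The cyclobutyl group has four ring carbons, and neither its ring bonds nor the methyl group on S6 appear among the bonds that change. At the saddle point the atoms C2, S6, C4, C5 and C8 form a ring of five atoms. In this step C8-C2 forms, C4-S6 breaks, C5-C4 rises to a double bond and C8-C5 drops to a single bond. S6-C2 is drawn as a single bond on both sides. The product is a thioether with no formal charges: S6 now bears the methyl group and C2, the new bond gives a chain of two methylene carbons from S6 to C5, and C4 is a terminal methylene carbon doubly bonded to C5. Both barriers count from the reactant at its lowest located minimum, at B3LYP-D3(BJ)/def2-SVP in the gas phase, with geometries and harmonic frequencies of that level; in this class one molecule passes through the saddle point. Zero-point energy is what a molecule's vibrations keep at absolute zero; a barrier takes in its change from starting point to saddle point. This reaction's barrier: 2.0 kcal/mol in electronic energy, 1.2 kcal/mol with zero-point energy; the correction is -0.8 kcal/mol. In the 31 reactions counted for this class the median correction is -0.8 kcal/mol, four in five from -1.2 kcal/mol to -0.5 kcal/mol. Taking 0.8 kcal/mol off the electronic barrier of each of these reactions gave the one with zero-point energy to within 0.4 kcal/mol in at least four cases in five: the margin to keep. For this reaction the median correction gives 1.2 kcal/mol, the computed barrier 1.2 kcal/mol: a gap of 0.0 kcal/mol, inside the margin.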